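Start at the reactant end and read the drawing from left to right: `O=C(C(F)(F)F)[C:9](C(=O)C(F)(F)F)=[S+:5][O-:7].FC(F)(F)[C:6]#[CH:8]>>O=C(C(F)(F)F)[C:9]1(C(=O)C(F)(F)F)[S:5][O:7][CH:8]=[C:6]1C(F)(F)F`. On the left stands the sulfine, with C9 carrying two carbonyl groups, each capped by a trifluoromethyl group. C9 is joined by a double bond to S5, which bears the formal positive charge, and S5 carries O7, which bears the formal negative charge. The partner is an alkyne: C6 and C8 share the triple bond, C6 bears a trifluoromethyl group and C8 bears the one hydrogen.

On the right, C9, S5, O7, C8 and C6 make up a ring of five atoms, with both carbonyl groups still on C9. O7 sits between S5 and C8 in that ring, and C6 sits between C9 and C8. The ring as drawn carries neither formal charge. Two bonds form, C9-C6 and O7-C8. The alkyne goes on one way round: C8, the carbon with the hydrogen, joins O7, and C6, the carbon with the trifluoromethyl group, joins C9. C9-S5 drops to a single bond. The triple bond between C6 and C8 is drawn as a double bond in the ring.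

The step drawn here, read from left to right, is a 1,3-dipolar cycloaddition of a sulfine (a thiocarbonyl oxide) to an alkyne.

What a chemist planning this wants from the drawing is the height of the climb and the place of the transition state on it. Energies are given in electronic energy at B3LYP-D3(BJ)/def2-SVP in the gas phase and a barrier is counted from the complex of the two partners, unless something else is named. Bond orders are Wiberg bond orders in the IAO basis.

The atoms to watch are the two pairs that end up bonded: C9 with C6, and O7 with C8. Once 3% of the stretch of the path in which the bonds change lies behind, the electronic energy at B3LYP-D3(BJ)/def2-SVP in the gas phase has come to 10.8 kcal/mol above the complex of the two partners; C9-C6 measures 2.72 Å (bond order 0.05), O7-C8 measures 2.39 Å (0.08).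

Where does the transition state lie? The transition state is reached at 39% of the stretch of the path in which the bonds change.

How high is the climb to it? The calculation finds a 19.4 kcal/mol barrier at B3LYP-D3(BJ)/def2-SVP in the gas phase, in electronic energy, above the complex of the two partners. Beside it stands a 27.9 kcal/mol barrier at ωB97M-V/def2-TZVP//B3LYP-D3(BJ)/def2-SVP in the gas phase, in electronic energy, above the complex of the two partners.

Is that transition state early or late? Early or late is judged here by the bond orders: on average the two forming bonds have come 30% of their way at the transition state (early under 40%, late over 60%), which makes it early; the place on the way, in per cent of the stretch, is a second measure. Along the path the bonds change in one stage.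

Back to C9 with C6 and O7 with C8, now at the transition state. Once 39% of the stretch of the path in which the bonds change lies behind, the electronic energy at B3LYP-D3(BJ)/def2-SVP in the gas phase has come to 19.4 kcal/mol above the complex of the two partners; C9-C6 measures 2.37 Å (bond order 0.26), O7-C8 measures 1.96 Å (0.40). The point at 39% of that stretch is not the path's end: its energy stands 82.0 kcal/mol above the minimum at the product end of the path. The step comes with a reaction energy of -62.6 kcal/mol at B3LYP-D3(BJ)/def2-SVP in the gas phase, in electronic energy, between the minima at the two ends of the path. Oxidised sulfur needs a larger basis than def2-SVP. With the geometries unchanged, a better level, ωB97M-V/def2-TZVP, gives this step a reaction energy of -54.6 kcal/mol.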